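Groups at the reacting atoms first, read straight off the drawing of `C[S@@:9]([CH2:1][CH3:3])=[N:4]S(=O)(=O)c1ncco1>>[CH2:3]=[CH2:1].C[S:9][NH:4]S(=O)(=O)c1ncco1`: S9 carries a methyl group, an ethyl group through its methylene carbon C1, and a double bond to N4. N4 carries a sulfonyl group. The sulfur of that group holds two oxygens and is bonded to an oxazole ring, at the ring carbon between the ring's nitrogen and oxygen. C1 has two hydrogens and is bonded to C3, the terminal carbon of the ethyl group, which has three hydrogens, H3 among them. The reactant is a single neutral molecule with no formal charges drawn, and the reacting atoms all belong to it.

Now the changes. H3 moves from carbon to nitrogen: H3-C3 breaks and H3-N4 forms. In the same step C1-S9 breaks, which detaches the two-carbon unit from sulfur. C3-C1 rises to a double bond, giving ethene, where C1 and C3 each bear two hydrogens. In the second product, S9 and N4 are joined by a single bond, and N4 now bears the former H3.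

Of this reaction's class 40 reactions are computed by us and summarised on a card (the numbers of one class's reactions, counted together); each is, as drawn, a syn elimination of a sulfilimine over five centres, the nitrogen taking the beta hydrogen, giving an alkene and a sulfenamide; all of them start from an N-acylsulfilimine with an ethyl group or a tert-butyl group on sulfur, or an N-sulfonylsulfilimine with an ethyl group or a tert-butyl group on sulfur. Energies are electronic energies at ωB97M-V/def2-TZVP//B3LYP-D3(BJ)/def2-SVP in the gas phase; a barrier counts from the minimum at the reactant end of the path. 33.9 kcal/mol is the card's median barrier, and 30.0 kcal/mol to 35.7 kcal/mol holds eight of ten of its barriers. The card's test on itself: each member is left out in turn and given the median of the others; the mean absolute error is 1.7 kcal/mol, and 70% of the estimates lie within two kcal/mol. Without this reaction in the count the card's median, its estimate, is 33.7 kcal/mol. The calculation on this reaction itself puts the barrier at 34.9 kcal/mol. This reaction's barrier falls inside the span of eight of ten of the card's barriers. The estimate missed by 1.2 kcal/mol, too low; that is smaller than the card's mean error of 1.7 kcal/mol. At the saddle point, H3-N4: between 1.40 Å and 1.47 Å in eight of ten of the card's reactions, 1.43 Å by the card's estimate, 1.41 Å in the calculation; H3-C3: between 1.25 Å and 1.30 Å in eight of ten of the card's reactions, 1.28 Å by the card's estimate, 1.30 Å in the calculation; C1-S9: between 2.39 Å and 2.55 Å in eight of ten of the card's reactions, 2.41 Å by the card's estimate, 2.44 Å in the calculation.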